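`CC(C)c1ccc(-[c:5]2[n:6][s:4][c:3](=O)[o:8]2)s1`

Question: what becomes of the bonds C5-O8 and S4-C3 in `CC(C)c1ccc(-[c:5]2[n:6][s:4][c:3](=O)[o:8]2)s1>>CC(C)c1ccc([C:5]#[N+:6][S-:4])s1.O=[C:3]=[O:8]`, and which bonds are new on the product side?

The step drawn here, read from left to right, is a loss of carbon dioxide from a 1,3,4-oxathiazol-2-one to a nitrile sulfide.

Answer: C5-O8 and S4-C3 both break, and no pair of atoms that stands apart on the left is joined on the right. The reactant, `CC(C)c1ccc(-c2nsc(=O)o2)s1`, is a five-membered heterocycle holding one sulfur, one nitrogen, one oxygen and two carbons, with a carbonyl group on one of those carbons and a thiophene ring on the other. In the labelled form, `CC(C)c1ccc(-[c:5]2[n:6][s:4][c:3](=O)[o:8]2)s1`, C3 is the carbonyl carbon, and O8 bridges it to C5. The thiophene ring on C5 carries an isopropyl group at its other carbon next to the thiophene sulfur. The product side holds two molecules. One is carbon dioxide, `O=[C:3]=[O:8]`, made up of C3, O8 and the carbonyl oxygen, and C3-O8 rises to a double bond. The other is the nitrile sulfide, `CC(C)c1ccc([C:5]#[N+:6][S-:4])s1`, in which C5-N6 is drawn as a triple bond, N6 bears a formal positive charge, and S4, now terminal, bears a formal negative charge.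

The class is one in which one molecule becomes two; geometries, harmonic frequencies and energies are all computed at B3LYP-D3(BJ)/def2-SVP in the gas phase; both reaction energies are taken between the separate, relaxed molecules of the two sides, the reactant side's energy being taken off the product side's; each species counts as an ideal gas at 1 atm, 298.15 K. This step has an electronic reaction energy of 13.3 kcal/mol; in free energy it stands at -0.6 kcal/mol: a correction of -13.9 kcal/mol. The entropy term alone comes to -12.6 kcal/mol: two molecules move and turn freely where one did, and what was vibration is now free motion; beside the entropy term stands -1.3 kcal/mol of zero-point energy and thermal enthalpy. Over 8,144 computed steps of every class in which one molecule becomes two (up to 24 non-hydrogen atoms), -15.1 kcal/mol is the median correction, and from -17.1 kcal/mol to -13.3 kcal/mol lie four in five; a step of an unknown class can go by this: take 15.1 kcal/mol off its electronic reaction energy, give or take 2.0 kcal/mol. That margin comes from the steps counted, most of which lose a small molecule, and does not hold for every class: many steps that split a molecule take off about 18 kcal/mol. For the 261 steps counted in this class alone the correction has a median of -14.0 kcal/mol and spans -14.4 kcal/mol to -13.8 kcal/mol in four cases of five; the step told here stands inside that range. The reaction energy in free energy of a further step of this class is estimated by its electronic reaction energy less 14.0 kcal/mol, the margin being 0.4 kcal/mol (how far that range reaches from its median); both margins are on the correction between the two kinds of energy, neither on the level's own error. For this step the coarser estimate is -1.8 kcal/mol, the computed value -0.6 kcal/mol: 1.2 kcal/mol away, inside the coarser rule's margin of 2.0 kcal/mol. Worked with the class's median, 13.3 kcal/mol less 14.0 kcal/mol comes to -0.7 kcal/mol, 0.1 kcal/mol from the computed -0.6 kcal/mol, inside the class's margin of 0.4 kcal/mol; of the two the class's rule lands nearer. On the same geometries ωB97M-V/def2-TZVP gives this step an electronic reaction energy of +21.8 kcal/mol. In free energy that makes +7.9 kcal/mol, so the sign there depends on the level.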